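`N#CC[C@@H:2]1[CH2:7][CH2:4][C:6]1=O`

The bonds to break are C4-C7 and C2-C6: `N#CC[C@@H:2]1[CH2:7][CH2:4][C:6]1=O>>N#CC[CH:2]=[CH2:7].O=[C:6]=[CH2:4]`. The step drawn here, read from left to right, is a [2+2] cycloreversion of a cyclobutanone to a ketene and an alkene. The reactant `N#CC[C@@H:2]1[CH2:7][CH2:4][C:6]1=O` is a four-membered ring of C2, C7, C4 and C6. C6 is the carbonyl carbon, double-bonded to oxygen. C2, its neighbour in the ring, is the stereocentre and bears one hydrogen and a cyanomethyl group. C7 and C4 are methylene groups. Breaking the two bonds parts the ring into two separate molecules. C7-C2 rises to a double bond in `[CH2:7]=[CH:2]CC#N`, where C2 bears the cyanomethyl group and one hydrogen and C7 is a methylene end. C4-C6 rises to a double bond in the ketene `[CH2:4]=[C:6]=O`, where C6 bears its oxygen as well as C4, and C4 is a methylene end. The stereocentre at C2 is gone. Geometries from B3LYP-D3(BJ)/def2-SVP; on them electronic energies in the gas phase, barriers from the reactant at its lowest located minimum. Between B3LYP/def2-SVP and B3LYP-D3(BJ)/def2-SVP this step's barrier moves by -0.2 kcal/mol: from 53.0 kcal/mol to 52.8 kcal/mol. For that change the class's median is -0.8 kcal/mol over 44 steps computed alike; eight of ten lie between -1.3 kcal/mol and -0.3 kcal/mol; this step lies over the upper end of that span. For a next step computed alike expect the barrier at B3LYP-D3(BJ)/def2-SVP within 0.5 kcal/mol of its barrier at B3LYP/def2-SVP plus the class's median: eight of ten or more of the counted steps lay inside. This step's own barriers, 53.0 kcal/mol at B3LYP/def2-SVP and 52.8 kcal/mol at B3LYP-D3(BJ)/def2-SVP, differ by 0.2 kcal/mol; the class's median added gives a sum of 52.2 kcal/mol, 0.6 kcal/mol away: outside the allowance; here the barrier at B3LYP/def2-SVP taken as it is lies nearer than the sum. This step belongs to the 44 steps counted.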